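How does the nitrile sulfide add to the cyclopropene in `CCOC(=O)[C:3]#[N+:4][S-:8].C[C:5]1=[CH:7]C1>>CCOC(=O)[C:3]1=[N:4][S:8][C@H:7]2C[C@@:5]12C`: where on its path does the transition state lie, how high is the barrier, and what is the reaction energy?

Two bonds have to be made, C3-C5 and S8-C7. None is drawn as breaking outright: C3-N4 goes from the triple bond of the nitrile sulfide to a double bond, and C5-C7 drops to a single bond.

The structures show where these changes take place. In `CCOC(=O)[C:3]#[N+:4][S-:8]` the three-atom chain runs C3, N4, S8, with a positive formal charge on N4 and a negative one on S8, and C3 carries the ester group. In `C[C:5]1=[CH:7]C1` the double bond joins C5, which carries the methyl group, to C7, which carries one hydrogen, and a methylene carbon closes the three-membered ring. C3 and S8 are the ends of the chain; C5 and C7 are the two carbons of the double bond.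

The drawn product is `CCOC(=O)[C:3]1=[N:4][S:8][C@H:7]2C[C@@:5]12C`. It contains a five-membered ring fused to a three-membered ring. The atoms C3, N4, S8, C7 and C5 make up the new ring, and C5 and C7 are shared by both rings and drawn as stereocentres. The formal charges of the chain are gone, and the ester group stays on C3.

The step drawn here, read from left to right, is a 1,3-dipolar cycloaddition of a nitrile sulfide to an alkene.

The level is B3LYP-D3(BJ)/def2-SVP in the gas phase and the energies are given in electronic energy, unless something else is named; a barrier is counted from the complex of the two partners. By bond order is meant the Wiberg bond order in the IAO basis.

Where does the transition state lie? The transition state comes at 20% of the stretch of the path in which the bonds change. How high is the barrier? The climb comes out as a 9.6 kcal/mol barrier in electronic energy above the complex of the two partners at B3LYP-D3(BJ)/def2-SVP in the gas phase, and beside it stands an 11.1 kcal/mol barrier in electronic energy above the complex of the two partners at ωB97M-V/def2-TZVP//B3LYP-D3(BJ)/def2-SVP in the gas phase. How far have the two forming bonds changed at the transition state? The two forming bonds have made 18% of their change in bond order at the transition state, on average: by that measure (under 40% early, over 60% late) it is early; where it lies on the way, in per cent of the stretch, is another measure. The path runs in one stage.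

Along the path, the atoms to watch are C3 and C5 on one side and S8 and C7 on the other: 25% into the stretch of the path in which the bonds change, the electronic energy at B3LYP-D3(BJ)/def2-SVP in the gas phase stands at 9.3 kcal/mol above the complex of the two partners; C3-C5 is 2.33 Å long (bond order 0.24), S8-C7 is 2.83 Å long (0.22). The same pairs, C3 with C5 and S8 with C7, are the ones to look at next: 76% into that stretch the energy stands at -33.5 kcal/mol; C3-C5 is 1.62 Å long (bond order 0.92), S8-C7 is 2.37 Å long (0.77).

At 76% of that stretch the path is not yet at its end: the energy there lies 32.1 kcal/mol above the minimum at the product end of the path. The step comes out with a -65.6 kcal/mol reaction energy in electronic energy between the minima at the two ends of the path at B3LYP-D3(BJ)/def2-SVP in the gas phase. B3LYP-D3(BJ)/def2-SVP puts this step's reaction energy too high: on the same geometries ωB97M-V/def2-TZVP gives -77.8 kcal/mol.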